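`C/[N+:5]([CH2-:2])=[CH:4]\C#N.CO[CH:7]=[CH2:3]`

A cyano group on C4, a methyl group on N5 and a methoxy group on C7 are what stand on or next to the reacting atoms of `C/[N+:5]([CH2-:2])=[CH:4]\C#N.CO[CH:7]=[CH2:3]>>CO[C@H:7]1[C@@H:4](C#N)[N:5](C)[CH2:2][CH2:3]1`, while C2 and C3 are methylene ends. The step drawn here, read from left to right, is a 1,3-dipolar cycloaddition of an azomethine ylide to an alkene.

What stands on each side? On the left there are two molecules: the ylide `[CH2-:2]/[N+:5](C)=[CH:4]/C#N`, with a formal plus charge on N5 and a formal minus charge on C2, and the alkene `[CH2:3]=[CH:7]OC`, whose double bond joins C7 and C3. On the right there is one molecule, `CO[C@@H]1CCN(C)[C@@H]1C#N`, and it carries no formal charge.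

Which bonds are new on the product side? C4-C7 forms between the carbon with the cyano group and the carbon with the methoxy group. C2-C3 forms between the two methylene ends. Each new bond links one atom of the ylide to one atom of the alkene.

Which bonds are gone? None breaks as drawn. C7-C3 drops to a single bond, and the carbon-nitrogen double bond of the ylide is drawn single on the product side.

What has the product gained in its drawing? It has a five-membered ring holding one nitrogen. C4 and C7 are its two stereocentres.

In this class two molecules become one; each reaction energy is the difference between the separate, relaxed molecules of the two sides: what the product side has, less what the reactant side has; geometries, harmonic frequencies and energies are all computed at B3LYP-D3(BJ)/def2-SVP in the gas phase; free energies are for ideal gases at 298.15 K, each species at 1 atm. The correction of this step is +17.6 kcal/mol: its reaction energy is -53.4 kcal/mol in electronic energy and -35.8 kcal/mol in free energy. Two molecules end as one, so free motion has turned into vibration: the entropy term alone comes to +14.0 kcal/mol; beside the entropy term stands +3.6 kcal/mol of zero-point energy and thermal enthalpy. For the 22,021 computed steps of whatever class in which two molecules become one, the largest with 28 non-hydrogen atoms, the correction has a median of +18.1 kcal/mol, and four in five lie between +16.1 kcal/mol and +19.7 kcal/mol; for a step whose class is not counted, that gives: electronic reaction energy plus 18.1 kcal/mol, margin 2.0 kcal/mol. That margin comes from the classes counted, most of them cycloadditions, and does not hold for every class: many steps that join two molecules add only about 15 kcal/mol. The 449 steps counted for this class have their median correction at +18.7 kcal/mol, and four in five of the corrections lie between +17.6 kcal/mol and +19.7 kcal/mol; this step lies at the lower end of that range. The finer rule puts the reaction energy in free energy of a further step of the class at its electronic reaction energy plus 18.7 kcal/mol, margin 1.1 kcal/mol, as far as that range reaches from the median; such a margin covers the correction alone and says nothing of how accurate either reaction energy is. The coarser rule, worked on this step, gives -35.3 kcal/mol where the calculation has -35.8 kcal/mol: 0.5 kcal/mol apart, inside the coarser rule's margin of 2.0 kcal/mol. With the class known, -53.4 kcal/mol plus 18.7 kcal/mol comes to -34.7 kcal/mol, which leaves 1.1 kcal/mol to the computed -35.8 kcal/mol, inside the class's margin of 1.1 kcal/mol; the nearer estimate is the coarser one.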